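`CO[C:6](=[CH2:7])[CH2:4][O:1][S@@:8](C)=O`

Five atoms, C7, C6, C4, O1 and S8, make up the ring in which the bonds change at the saddle point of the step `CO[C:6](=[CH2:7])[CH2:4][O:1][S@@:8](C)=O>>CO[C:6]([CH2:7][S@:8](C)(=O)=[O:1])=[CH2:4]`. Read from the left-hand structure, the chain starts at the sulfur S8, which carries a methyl group and a doubly bonded oxygen. It runs through O1 to the methylene carbon C4, then to C6, which bears the methoxy group, and ends at the methylene end C7, held to C6 by a double bond. The sulfur is joined to three atoms on the left and to four on the right, and its new partner is C7. The drawing therefore calls for two changes of connection: C7-S8 forms and C4-O1 breaks. In the same drawing, C7-C6 drops to a single bond, C6-C4 rises to a double bond, and O1-S8 rises to a double bond. The methoxy group stays on C6 and the methyl group stays on S8. As drawn, from left to right, this step is a [2,3] rearrangement of an allyl sulfinate to an allyl sulfone.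

The saddle point and the minima on both sides were optimised at B3LYP-D3(BJ)/def2-SVP, and every other level taken up here is a single point on those structures. How high is the saddle point above the reactant at the level of the optimisation? What barrier do the other levels give? On which side of zero does the reaction energy fall at each of them? Barriers are counted from the reactant at its lowest located minimum; unless something else is named they are given in electronic energy, in the gas phase, at B3LYP-D3(BJ)/def2-SVP. The optimised structures themselves give a barrier of 40.8 kcal/mol in electronic energy above the reactant at its lowest located minimum at B3LYP-D3(BJ)/def2-SVP in the gas phase. For the two sides the calculation finds a 2.9 kcal/mol reaction energy in electronic energy between the separate, relaxed molecules of the two sides at B3LYP-D3(BJ)/def2-SVP in the gas phase.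

The basis set comes next. B3LYP-D3(BJ)/def2-TZVP keeps the functional of the optimisation and takes another basis set. The calculation now arrives at a barrier of 32.8 kcal/mol in electronic energy above the reactant at its lowest located minimum at B3LYP-D3(BJ)/def2-TZVP//B3LYP-D3(BJ)/def2-SVP in the gas phase. For the two sides it yields a -12.5 kcal/mol reaction energy in electronic energy between the separate, relaxed molecules of the two sides at B3LYP-D3(BJ)/def2-TZVP//B3LYP-D3(BJ)/def2-SVP in the gas phase. Set against B3LYP-D3(BJ)/def2-SVP, B3LYP-D3(BJ)/def2-TZVP//B3LYP-D3(BJ)/def2-SVP lowers the barrier, counted from the reactant at its lowest located minimum, by 8.0 kcal/mol, both in electronic energy in the gas phase.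

Then the functional is exchanged. PBE0-D3(BJ)/def2-SVP takes another functional with the basis set of the optimisation. Here the step carries a barrier of 42.9 kcal/mol in electronic energy above the reactant at its lowest located minimum at PBE0-D3(BJ)/def2-SVP//B3LYP-D3(BJ)/def2-SVP in the gas phase. Its counterpart for the two sides is a -1.3 kcal/mol reaction energy in electronic energy between the separate, relaxed molecules of the two sides at PBE0-D3(BJ)/def2-SVP//B3LYP-D3(BJ)/def2-SVP in the gas phase. Set against B3LYP-D3(BJ)/def2-SVP, PBE0-D3(BJ)/def2-SVP//B3LYP-D3(BJ)/def2-SVP raises the barrier, counted from the reactant at its lowest located minimum, by 2.1 kcal/mol, both in electronic energy in the gas phase.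

One level remains. ωB97M-V/def2-TZVP departs from the optimisation in both respects, with another functional and the basis set of the first single point. The step now shows a barrier of 41.4 kcal/mol in electronic energy above the reactant at its lowest located minimum at ωB97M-V/def2-TZVP//B3LYP-D3(BJ)/def2-SVP in the gas phase. For the two sides the result is a -12.8 kcal/mol reaction energy in electronic energy between the separate, relaxed molecules of the two sides at ωB97M-V/def2-TZVP//B3LYP-D3(BJ)/def2-SVP in the gas phase. Set against B3LYP-D3(BJ)/def2-SVP, ωB97M-V/def2-TZVP//B3LYP-D3(BJ)/def2-SVP moves the barrier, counted from the reactant at its lowest located minimum, by 0.6 kcal/mol, which counts as about the same, both in electronic energy in the gas phase.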